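What the forecaster could see: the structures, the two bonds that change, the level and the medium. What it could not see: any number from the calculation. Here is the step as drawn: `C[SiH:7](C)[O:4]/[CH:1]=[CH:6]\[C:5](c1ccoc1)=[O:2]>>C[SiH:7](C)[O:2]/[C:5](c1ccoc1)=[CH:6]\[CH:1]=[O:4]`.

The step drawn here, read from left to right, is a 1,5-shift of a silyl group between the two oxygens of a silyl enol ether of a 1,3-dicarbonyl compound.

Reading the left side, the silicon with its two methyl groups and its hydrogen sits on O4. O4 is joined to C1, C1 is double-bonded to C6, and C6 is joined to C5. C5 carries the carbonyl oxygen O2 and a furan ring. On the right side the silicon sits on O2, and C1 now ends the chain as an aldehyde carbon. O2-Si7 forms and O4-Si7 breaks. C5-C6 rises to a double bond, and so does C1-O4. O2-C5 drops to a single bond, and so does C6-C1. The furan ring is drawn alike on both sides.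

Now the forecast, from those structures alone. The forecaster reasoned that the cis arrangement would hold O2 on the same side of the double bond as O4 and that the silicon could reach it by a short motion. The forecaster pictured a five-coordinate silicon at the transition state, with both oxygens bound as apical partners. The forecaster argued that the migrating group would meet little hindrance and that the oxygens on both sides would stabilise the hypervalent silicon. The barrier was thought to lie below that of a comparable carbon migration. The forecaster reasoned that a free aldehyde would be less stabilised than a conjugated ketone and that the product would therefore lie above the reactant. From that product it expected a roughly central transition state. It expected the forming bond to O2 to be slightly longer than the breaking bond to O4, with both stretched beyond a normal single bond.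

Now the calculation. Here the level is ωB97M-V/def2-TZVP//B3LYP-D3(BJ)/def2-SVP in the gas phase, energies are told in electronic energy and a barrier is measured from the reactant at its lowest located minimum, save where something else is named.

Two continuum checks come first. The barrier, counted from the reactant at its lowest located minimum, moves by 0.3 kcal/mol on the way from the gas phase into a conductor-like polarizable continuum model of toluene, at B3LYP-D3(BJ)/def2-SVP, in electronic energy: the two values count as about the same. For the other continuum medium, the barrier, counted from the reactant at its lowest located minimum, moves by 0.6 kcal/mol on the way from the gas phase into a conductor-like polarizable continuum model of acetonitrile, at B3LYP-D3(BJ)/def2-SVP, in electronic energy: the two values count as about the same.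

Then the functionals and basis sets, one after the other. With the saddle point and the minima on both sides kept as optimised at B3LYP-D3(BJ)/def2-SVP, the barrier in electronic energy above the reactant at its lowest located minimum in the gas phase comes to 7.1 kcal/mol at B3LYP-D3(BJ)/def2-SVP, 7.9 kcal/mol at B3LYP-D3(BJ)/def2-TZVP, 9.5 kcal/mol at M06-2X/6-311+G(d,p), 5.7 kcal/mol at PBE0-D3(BJ)/def2-SVP and 7.3 kcal/mol at ωB97M-V/def2-TZVP. The blind forecast of 19.0 kcal/mol for the barrier in electronic energy above the reactant at its lowest located minimum at ωB97M-V/def2-TZVP//B3LYP-D3(BJ)/def2-SVP in the gas phase lies 11.7 kcal/mol over the calculated value.

The saddle point carries a single imaginary frequency of 133i cm-1. O2-Si7 makes up 49% of the stretching of the two forming and breaking bonds in the imaginary mode, and O4-Si7 makes up 51% of the stretching of the two forming and breaking bonds in the imaginary mode.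

Lengths now, taking the oxygen that lets go of the silicon. The path opens with O4-Si7 measuring 1.72 Å at the reactant end of the path and reaches O4-Si7 measuring 1.92 Å at the transition state. The forecast of 1.92 Å for O4-Si7 is exactly the calculated value and counts as a hit.

On the receiving oxygen, the optimised structure has O2-Si7 measuring 1.94 Å. The forecast of 2.00 Å for O2-Si7 is 0.06 Å longer than the calculated value and counts as a hit. The path closes with O2-Si7 measuring 1.72 Å at the product end of the path.

Next, the electronic side of the saddle point. By bond order is meant the Wiberg bond order in the IAO basis, by charge the IAO charge, at B3LYP-D3(BJ)/def2-SVP. Along the chain the calculation has a bond order of 1.29 for C5-C6 at the transition state and a bond order of 1.42 for C6-C1. The two carbon-oxygen bonds of the chain show a bond order of 1.41 for C1-O4 and a bond order of 1.39 for O2-C5. Around the silicon stand a bond order of 0.45 for O2-Si7 and a bond order of 0.46 for O4-Si7.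

Charges go beside their starting values. The first oxygen to look at has -0.52 e on O4 at the reactant end of the path, then -0.46 e on O4 at the transition state. The other oxygen has -0.47 e on O2 at the reactant end of the path, then -0.47 e on O2 at the transition state. The migrating atom has 1.15 e on Si7 at the reactant end of the path, then 1.13 e on Si7 at the transition state.

How far have the two silicon-oxygen bonds come? O2-Si7 stands at 61% of its change in bond order, and O4-Si7 stands at 36% of its change in bond order. On average the two forming and breaking bonds stand at 48% of their change in bond order. The blind forecast that the transition state would be central holds: this is a central transition state.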